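Bonds to make and break, by atom label, starting from the drawn step: `O=C[C:7]([CH:8]=[CH2:5])=[CH2:4].C1CC[C:6](=[S:3])C1>>O=C[C:7]1=[CH:8][CH2:5][S:3][C:6]2(CCCC2)[CH2:4]1`. As drawn, from left to right, this step is a hetero-Diels-Alder reaction of a diene with a thiocarbonyl compound.

New on the product side are C4-C6 and C5-S3, the two bonds that form. No atom leaves its partner. C6-S3 drops to a single bond, C4-C7 drops to a single bond and C8-C5 drops to a single bond, while C7-C8 rises to a double bond. On the left, the diene is `[CH2:5]=[CH:8][C:7](=[CH2:4])C=O`: a four-carbon chain C4, C7, C8, C5 with methylene ends at C4 and C5, one hydrogen on C8 and a formyl group on C7. Its partner is `[S:3]=[C:6]1CCCC1`, a five-membered carbon ring in which C6 carries S3 as a thiocarbonyl sulfur. C6 has two ring methylene neighbours, and S3 has no other substituent. On the right, `O=C[C:7]1=[CH:8][CH2:5][S:3][C:6]2(CCCC2)[CH2:4]1` has a six-membered ring of C7, C8, C5, S3, C6 and C4, with one sulfur in it. C6 is now a spiro atom, shared with the five-membered ring and bonded to S3 and C4 as well. C4 and C5 are ring methylene groups, and the formyl group is on the alkene carbon C7.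

The comparison is of electronic energies in the gas phase; both levels are run on one set of geometries, from B3LYP-D3(BJ)/def2-SVP; a reaction energy is the difference between the separate, relaxed molecules of the two sides. This step's reaction energy reads -31.5 kcal/mol at B3LYP/def2-SVP and -41.7 kcal/mol at B3LYP-D3(BJ)/def2-SVP; the shift is -10.2 kcal/mol. Over 160 counted steps of this class, shifts run from -14.2 kcal/mol to -7.9 kcal/mol in eight cases of ten, with a median of -11.5 kcal/mol; this step, one of those counted, lies inside that span. On a further step of the class, the class's rule gives that step's reaction energy at B3LYP-D3(BJ)/def2-SVP as the one at B3LYP/def2-SVP less 11.5 kcal/mol, give or take 3.6 kcal/mol, that span's farthest reach from its median; what the margin covers is the shift's spread among the counted steps, not the error of either level. On this step: -31.5 kcal/mol less 11.5 kcal/mol gives -43.0 kcal/mol, where B3LYP-D3(BJ)/def2-SVP gives -41.7 kcal/mol, 1.3 kcal/mol away, inside the margin; without the median shift the two values lie 10.2 kcal/mol apart.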